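Start with what you can read off the drawing, `CC/[CH:2]=[N+:9](/C)[CH2-:4].CC[C:7]#[C:1]C>>CC[C@H:2]1[N:9](C)[CH2:4][C:7](CC)=[C:1]1C`. What sits on the reacting atoms? C2 carries an ethyl group and one hydrogen, C4 is an unsubstituted methylene end, and N9 between them carries a methyl group. On the other side, C1 carries a methyl group and C7 an ethyl group. Partner A is `[CH2-:4]/[N+:9](C)=[CH:2]\CC`, which bears C2, C4 and N9, and partner B is `C[C:1]#[C:7]CC`, which bears C1 and C7.

As drawn, from left to right, this step is a 1,3-dipolar cycloaddition of an azomethine ylide to an alkyne.

Which bonds have to form? Two do, C2-C1 and C4-C7. C2-N9 drops to a single bond, and C1-C7, drawn triple on the left, is drawn double on the right. The product is a five-membered ring.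

What would you expect from these structures alone? The forecaster reasoned that the lack of an activating group on partner B would push the barrier up. It reasoned that the high HOMO of partner A would keep the barrier in check. The forecaster argued that C4 should be the nucleophilic end with more negative charge, and that the ethyl group on C2 would hold C2-C1 back. So it expected C4-C7 to be the shorter forming bond and the one further along in bond order.

Now go to the transition state, where the reacting atoms form a ring of five. How long are the forming bonds there? The optimised saddle point has lengths of 2.49 Å for C2-C1 and 2.47 Å for C4-C7 at the transition state. The forecast of 2.40 Å for C2-C1 proved 0.09 Å too short, which counts as a hit. The forecast of 2.25 Å for C4-C7 proved 0.22 Å too short. For comparison, the path ends with a C2-C1 distance of 1.52 Å at the product end of the path and a C4-C7 distance of 1.51 Å.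

How far has each bond come? First a word on terms: by bond order is meant the Wiberg bond order in the IAO basis, by charge the IAO charge, at B3LYP-D3(BJ)/def2-SVP. C2-C1 has made 20% of its change in bond order at the transition state, and C4-C7 has made 21% of its change in bond order. The bonds of the two partners stand at a bond order of 1.33 for C2-N9, a bond order of 1.32 for C4-N9 and a bond order of 2.56 for C1-C7. Turning to the two forming bonds, the blind forecast that C4-C7 would be further along than C2-C1 at the transition state does not hold: C4-C7 and C2-C1 are about equally far along at the transition state. Along the path C4-C7 and C2-C1 change together.

Where does this point lie on the way from reactants to product? The path runs in one stage, and the saddle point is early. You can check that it is a true saddle point: the structure has a single imaginary frequency of 287i cm-1.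

Now for the energies. The setting, unless another is named: electronic energy, ωB97M-V/def2-TZVP//B3LYP-D3(BJ)/def2-SVP, the gas phase, with a barrier measured from the separated molecules. How high is the climb? The calculation gives a 5.0 kcal/mol barrier at ωB97M-V/def2-TZVP//B3LYP-D3(BJ)/def2-SVP in the gas phase, in electronic energy, above the separated molecules. The blind forecast of 14.0 kcal/mol for the barrier in electronic energy above the separated molecules at ωB97M-V/def2-TZVP//B3LYP-D3(BJ)/def2-SVP in the gas phase proved 9.0 kcal/mol too high.

What does it cost to bend each partner into shape? The electronic distortion energy of partner A at B3LYP-D3(BJ)/def2-SVP in the gas phase, 7.5 kcal/mol, is smaller than that of partner B, 8.6 kcal/mol. Against that cost stands an electronic interaction energy of -14.1 kcal/mol between the two distorted partners at the transition state at B3LYP-D3(BJ)/def2-SVP in the gas phase.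

And where does the step end? You arrive at the product with a -84.1 kcal/mol reaction energy at ωB97M-V/def2-TZVP//B3LYP-D3(BJ)/def2-SVP in the gas phase, in electronic energy, between the separate, relaxed molecules of the two sides.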